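On seeing `C[C:1](=O)[C:4](=O)[C:6]1=[CH:7]C1>>C[C:1](=O)[CH:7]1C[C:6]1=[C:4]=O`, the forecaster thought of an acetyl group on the move. Read the drawing from left to right. C1 carries a methyl group and a carbonyl oxygen, and it is bonded to C4, which carries a carbonyl oxygen of its own. C4 is bonded to C6, and C6 and C7 are the two doubly bonded carbons of a three-membered ring. C7 carries one hydrogen, and a methylene carbon closes the ring. On the right of the arrow, the acetyl group stands on C7 and the ring still has three members. C4 has become the middle carbon of a ketene, doubly bonded to its oxygen and to C6. So C1-C7 forms and C4-C1 breaks. C6-C7 drops to a single bond, and C4-C6 rises to a double bond.

The forecaster reasoned that the acyl carbon could use its carbonyl pi system to take up electron density as it bridged, which should make the move cheaper than a plain alkyl shift. It reasoned that the double bond in the small ring should bend out of shape readily and make attack at C7 easy. The forecaster expected the change from a cyclopropene to a cyclopropane to give back a large amount of energy. Against this, a ketene should be a less comfortable group than a ketone. The forecaster thought the shift would still demand heavy distortion. The forecaster judged that these pulls would together set the height of the barrier. The forecaster pictured C1 bridging unevenly between C4 and C7, with the old bond still somewhat closer to intact. It expected C4-C1 to be clearly stretched and C1-C7 to be the longer of the two. The forecaster concluded that the release of energy and the difficulty of the shift would balance in a central transition state.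

In the calculation, the path has a single stage. For the energies, barriers are counted from the minimum at the reactant end of the path; unless something else is named they are given in electronic energy, in the gas phase, at ωB97M-V/def2-TZVP//B3LYP-D3(BJ)/def2-SVP. The calculation gives a reaction energy in electronic energy between the minima at the two ends of the path at ωB97M-V/def2-TZVP//B3LYP-D3(BJ)/def2-SVP in the gas phase that comes to -18.2 kcal/mol. The climb comes out as a 62.5 kcal/mol barrier in electronic energy above the minimum at the reactant end of the path at ωB97M-V/def2-TZVP//B3LYP-D3(BJ)/def2-SVP in the gas phase. The blind forecast of 38.0 kcal/mol for the barrier in electronic energy above the minimum at the reactant end of the path at ωB97M-V/def2-TZVP//B3LYP-D3(BJ)/def2-SVP in the gas phase lies 24.5 kcal/mol under the calculated value.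

The bond that breaks comes next. The computed structure has C4-C1 at 1.55 Å at the reactant end of the path, and then C4-C1 at 1.88 Å at the transition state. The forecast of 1.95 Å for C4-C1 is 0.07 Å longer than the calculated value and counts as a hit. The new bond is headed for C1-C7 at 1.51 Å at the product end of the path, and the path passes through C1-C7 at 2.06 Å at the transition state. The forecast of 2.15 Å for C1-C7 is 0.09 Å longer than the calculated value and counts as a hit. Side by side, C1-C7 at the transition state, 2.06 Å, is longer than C4-C1, 1.88 Å.

Bond orders and charges fill in the picture, and the bond orders are of Wiberg's kind, in the IAO basis and the charges are IAO charges, at B3LYP-D3(BJ)/def2-SVP. At the two bonds that form and break, the computed structure has a C4-C1 bond order of 0.44 at the transition state and a C1-C7 bond order of 0.40. The other two bonds stand at a C6-C7 bond order of 1.18 and a C4-C6 bond order of 1.23. For charges, the calculation has -0.07 e on C7 at the reactant end of the path and -0.23 e on C7 at the transition state. The acetyl carbon carries 0.35 e on C1 at the reactant end of the path and 0.37 e on C1 at the transition state. On the progress of the change, C4-C1 has covered 52% of the way to its product bond order, and C1-C7 has covered 40% of the way to its product bond order. The two forming and breaking bonds have made 46% of their change in bond order on average. The blind forecast that the transition state would be central holds: the transition state is central.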